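The dienes `C/[CH:3]=[CH:6]/[CH:4]=[CH2:9]` and `F/[CH:3]=[CH:6]/[CH:4]=[CH2:9]` each meet the same bromoquinone, `O=C1C=CC(=O)[CH:5]=[C:2]1Br`, and the two reactions differ in one group alone. That group, methyl in one member and fluoro in the other, stands on C3, a terminal carbon of the diene. It therefore sits directly on an atom that takes part in a new bond. C9 at the other end of the diene is a bare methylene. On the quinone, C2 bears the bromine and C5 a hydrogen, and each is joined to a carbonyl carbon. Two bonds form, C9-C2 and C3-C5. C2-C5, C9-C4 and C6-C3 each drop to a single bond, and C4-C6 rises to a double bond. In both members the reacting atoms form a ring of six atoms, and the shape is endo.

The forecaster reasoned that the comparison would come down to the electronic effect of the group on C3. A methyl group should act as a clean donor, lifting the occupied frontier orbital of the diene and making a good match for the quinone. A fluorine atom might donate through its lone pairs, but its inductive withdrawal would pull that orbital down and would drain density from the reacting termini. The forecaster also supposed, mistakenly, that fluorine would stiffen C3 against the pyramidalization needed for the approach to C5; fluorine in fact tends to make its carbon easier to pyramidalize. The forecaster judged that the fluoro diene would be the weaker nucleophile on balance. The forecaster expected the methyl member to have the lower barrier, and it guessed the gap from one donor group replacing a weakly withdrawing one.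

Unless something else is named, an energy here is an electronic energy at ωB97M-V/def2-TZVP on geometries from B3LYP-D3(BJ)/def2-SVP in the gas phase, and a barrier is counted from the separated molecules. The blind forecast that the methyl member would have the lower barrier holds: the barrier in electronic energy above the separated molecules at ωB97M-V/def2-TZVP//B3LYP-D3(BJ)/def2-SVP in the gas phase for the fluoro member, 15.2 kcal/mol, is higher than that for the methyl member, 12.7 kcal/mol. On the size of the gap, the blind forecast of 2.0 kcal/mol for the gap by which the methyl member would lie below the other, both barriers taken in electronic energy above the separated molecules at ωB97M-V/def2-TZVP//B3LYP-D3(BJ)/def2-SVP in the gas phase, came out 0.5 kcal/mol too small, which counts as a hit. Side by side, the barrier in electronic energy above the separated molecules at ωB97M-V/def2-TZVP//B3LYP-D3(BJ)/def2-SVP in the gas phase of the fluoro member lies 2.5 kcal/mol above that of the methyl member.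

The group stands on C3. The next bond to ask about is C3-C5. At that bond, C3-C5 at the transition state of the fluoro member, 2.16 Å, is shorter than that bond at the transition state of the methyl member, 2.20 Å. Each member's own pair of forming bonds comes next. In the methyl member, C9-C2 at the transition state of the methyl member, 2.24 Å, is longer than C3-C5, 2.20 Å. In the fluoro member, C9-C2 at the transition state of the fluoro member, 2.26 Å, is longer than C3-C5, 2.16 Å. For the progress of these bonds, bond orders are Wiberg bond orders in the IAO basis, at B3LYP-D3(BJ)/def2-SVP. The two members are about the same in the C9-C2 distance, the mean share of their change in bond order that the two forming bonds have made and the synchronicity, all at the transition state. The transition state is early in both members. For the step as a whole, the reaction energy in electronic energy between the separate, relaxed molecules of the two sides at ωB97M-V/def2-TZVP//B3LYP-D3(BJ)/def2-SVP in the gas phase for the methyl member, -43.2 kcal/mol, is higher than that for the fluoro member, -46.4 kcal/mol. A second pair of barriers closes the comparison: the barrier in electronic energy above the separated molecules at B3LYP-D3(BJ)/def2-SVP in the gas phase for the methyl member, 6.2 kcal/mol, is lower than that for the fluoro member, 8.6 kcal/mol.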